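An acetyl group, a methyl group and a nitrogen-bound ring all sit on or next to the reacting atoms of `C[C:5](=O)[N:6](C)/[C:7](C)=[N:9]/C1OCCO1>>C[C:5](=O)[N:9](C1OCCO1)/[C:7](C)=[N:6]/C`. As drawn, from left to right, this step is a 1,3-shift of an acyl group between the two nitrogens of an amidine.

What does each nitrogen carry at the start? N6 has three neighbours: C5 of the acetyl group, a methyl group and C7. All three of its bonds are drawn single. N9 has two neighbours: C7, joined to it by a double bond, and a carbon of the ring.

What is that ring? It has five members, three carbons and two oxygens. The ring carbon bound to N9 stands between the two oxygens, and the remaining two carbons form a link that joins the oxygens to each other.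

What sits on the two carbons at the centre of the change? C5 bears a methyl group and a doubly bonded oxygen, and its third neighbour is N6. C7 bears a methyl group and stands between N6 and N9, holding the two nitrogens together.

Which bonds change? C5-N9 forms and C5-N6 breaks, so the acetyl group changes its nitrogen. In the same step, N6-C7 rises to a double bond and C7-N9 drops to a single bond.

What is new in the product? N9 now bears three neighbours: C5, C7 and the ring carbon. N6 now bears two: its methyl group and C7, joined to it by the new double bond.

Geometries from B3LYP-D3(BJ)/def2-SVP; on them electronic energies in the gas phase, barriers from the reactant at its lowest located minimum. At B3LYP/def2-SVP this step's barrier is 28.4 kcal/mol, at B3LYP-D3(BJ)/def2-SVP 27.4 kcal/mol: a move by -1.0 kcal/mol. Eight of ten of the 49 steps of its class computed alike show a move between -0.8 kcal/mol and +0.8 kcal/mol, with a median of +0.1 kcal/mol: this step lies under the lower end of that span. The class's median move, +0.1 kcal/mol, is small: what counts on a next step of this class computed alike is the allowance: the barrier at B3LYP/def2-SVP with the median added came within 0.9 kcal/mol of the barrier at B3LYP-D3(BJ)/def2-SVP in eight of ten or more of these steps. This step's own sum, 28.5 kcal/mol, misses its barrier at B3LYP-D3(BJ)/def2-SVP by 1.1 kcal/mol: more than the allowance; without the median added the miss is 1.0 kcal/mol; this step is itself among the 49 steps counted.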